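Picture what the forecaster had in front of it: two drawn molecules, the drawn product, the list of bonds that change, and the method that was going to be used. What it did not have was any energy, any length, any bond order. You are in the same position for the next few minutes, so look at the drawings with me.

Here is the whole reaction: `C=CC[N+:7](=[CH2:4])[O-:1].C=CC[CH:3]=[CH2:6]>>C=CC[N:7]1[CH2:4][C@H:3](CC=C)[CH2:6][O:1]1`. To name the players, partner A is `C=CC[N+:7](=[CH2:4])[O-:1]`, which bears O1, C4 and N7, and partner B is `C=CC[CH:3]=[CH2:6]`, which bears C3 and C6. What must happen? C4-C3 forms and O1-C6 forms, and the outcome is `C=CC[C@@H:3]1[CH2:6][O:1][N:7](CC=C)[CH2:4]1`, whose ring has five members as drawn. In the drawing C4-N7 drops to a single bond, and C3-C6 drops to a single bond as well. The formal charges on N7 and O1 are gone in the product. At the saddle point the reacting atoms form a ring of five atoms, and the arrangement is exo.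

How did the forecaster get from there to numbers? It reasoned that both partners carry no activating group, and it expected a barrier typical of such unactivated pairs. The forecaster thought that counting from the complex would push the value up a little. On the geometry, the forecaster reasoned that the oxygen end of the dipole would be the less reactive one toward an unpolarised alkene. It expected the carbon-carbon contact to be the tighter of the two, and it expected the oxygen-carbon contact to be somewhat longer. As to the place of the saddle point on the path, the forecaster judged that both double bonds would have given up only a small part of their character there. It guessed early.

Now to the calculated structure. Where do the two new contacts stand? The optimised saddle point has C4-C3 at 2.16 Å at the transition state. For this carbon-carbon distance, the forecast of 2.20 Å for C4-C3 is 0.04 Å longer than the calculated value and counts as a hit. For scale, the same pair of atoms ends as C4-C3 at 1.55 Å at the product end of the path. Turn to the other contact: at the saddle point you find O1-C6 at 2.14 Å at the transition state. The forecast of 2.32 Å for O1-C6 is 0.18 Å longer than the calculated value. That contact finishes as O1-C6 at 1.44 Å at the product end of the path.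

Lengths of different kinds of bond are awkward to set side by side, and bond orders are the handier currency. A word on definitions: the charges are IAO charges and the bond orders are of Wiberg's kind, in the IAO basis, at B3LYP-D3(BJ)/def2-SVP. With that settled, the bond order of C4-C3 at the transition state, 0.39, and that of O1-C6, 0.35, are about the same. The calculation also assigns a synchronicity of 0.94 at the transition state. What of the bonds that were there from the start? In partner A you find a bond order of 1.36 for C4-N7 at the transition state and a bond order of 1.22 for N7-O1, and in partner B a bond order of 1.53 for C3-C6. Does charge pass from one molecule to the other? The analysis yields a net charge of 0.00 e on partner A at the transition state and a net charge of 0.00 e on partner B at the transition state.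

How far along is all this? Bond by bond, C4-C3 has covered 40% of the way to its product bond order at the transition state, and O1-C6 has covered 36% of the way to its product bond order. On average the two forming bonds stand at 38% of their change in bond order. On the position of the saddle point, the blind forecast that the transition state would be early holds: the transition state is early. As for the course of the path, the path runs in one stage.

That leaves the energies, and you need the convention before any of them: unless something else is named, an energy here is an electronic energy at ωB97X-D/def2-TZVP on geometries from B3LYP-D3(BJ)/def2-SVP in the gas phase, and a barrier is counted from the complex of the two partners. From one end of the path to the other the calculation finds a -27.7 kcal/mol reaction energy in electronic energy between the minima at the two ends of the path at ωB97X-D/def2-TZVP//B3LYP-D3(BJ)/def2-SVP in the gas phase. And how high is the climb? It comes out as a barrier of 18.8 kcal/mol in electronic energy above the complex of the two partners at ωB97X-D/def2-TZVP//B3LYP-D3(BJ)/def2-SVP in the gas phase. Here the blind forecast of 15.0 kcal/mol for the barrier in electronic energy above the complex of the two partners at ωB97X-D/def2-TZVP//B3LYP-D3(BJ)/def2-SVP in the gas phase lies 3.8 kcal/mol under the calculated value.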